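How far along its path does the saddle point of this step lie, and where does that stand among the other steps of its kind?

Let us begin with what the drawing carries at the reacting atoms: `C[C:9](/[CH:6]=[C:5](/c1ccc(Br)cc1)[CH:4]=[CH2:8])=[C:2]=O>>C[C:9]1=[CH:6][C:5](c2ccc(Br)cc2)=[CH:4][CH2:8][C:2]1=O`. On the left, C2 is the central carbon of a ketene unit: it holds the oxygen by a double bond and is joined to C9 by a second double bond. C9 bears a methyl group, and a single bond joins it to C6. C6 carries one hydrogen and stands in a double bond to C5. C5 bears the para-bromophenyl group, and a single bond takes it on to C4. C4 carries one hydrogen and stands in a double bond to C8, and C8 is a methylene end with two hydrogens. The open chain therefore runs C2, C9, C6, C5, C4, C8, with the ketene carbon at one end and the methylene carbon at the other. Of its two substituents, the methyl group sits on C9, right next to C2, and the para-bromophenyl group sits on C5, between C6 and C4.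

As drawn, from left to right, this step is a six-electron ring closure of a dienylketene to a cyclohexa-2,4-dienone.

Now read the right-hand side against the left. C2 and C8, the two ends of the chain, are bonded there: C2-C8 forms, and this one new bond closes the ring. The other five bonds of that ring are already present in the chain and change their order as drawn. C2-C9 drops to a single bond, C9-C6 rises to a double bond, C6-C5 drops to a single bond, C5-C4 rises to a double bond, and C4-C8 drops to a single bond. The product has a six-membered ring made of C2, C9, C6, C5, C4 and C8. C2 keeps its oxygen and is now a ring ketone carbon flanked by C9 and C8. C9 keeps its methyl group, C5 keeps its para-bromophenyl group, and C8 is a ring methylene with its two hydrogens still on it. Each hydrogen stays on its carbon. The question to put to this step is how far the new C2-C8 bond has come at the saddle point.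

Energies are electronic, at B3LYP-D3(BJ)/def2-SVP in the gas phase, counted from the minimum at the reactant end of the path; how far a bond has come means the share made of its change in Wiberg bond order between the path's two ends. 6.4 kcal/mol is the barrier, -33.1 kcal/mol the reaction energy. The saddle point has C2-C8 at 2.23 Å (bond order 0.26). The 94 steps of its class, computed alike, have a median of 28% for how far the forming bond has come at the saddle point, and eight of ten lie between 25% and 29%; here it is 25%: this step lies at the lower edge of that span, within a point of its end. Up to a reaction energy of -28.2 kcal/mol, their median, these steps make up the more downhill half, with saddle points at a median of 27%; the other half at 28%: within a point of each other: in this class the two halves do not part; this step is of the more downhill half. Three classes, computed alike and ordered by their median reaction energies, each with that median and, behind it, the median of how far the bonds have come at its saddle points: 149 steps of the kind a 1,3-dipolar cycloaddition of a nitrile imine to an alkyne: -107.9 kcal/mol, 15%; this step's own class, 94 steps: -28.2 kcal/mol, 28%; 508 steps of the kind a [1,5]-sigmatropic hydrogen shift: -3.4 kcal/mol, 49%. In this step's class the bonds have come within 3 points of the class's median in eight of ten or more of the steps: so much to allow for on a next step of the class.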